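Read the groups on and next to the reacting atoms straight off the drawing: `CC(C)(c1ccccc1F)[C:8]#[CH:6].Cl[B:9](Cl)[Cl:3]>>CC(C)(c1ccccc1F)/[C:8](=[CH:6]/[B:9](Cl)Cl)[Cl:3]`. The step drawn here, read from left to right, is a haloboration of an alkyne, boron and the halogen adding to one side over four centres. What do you see at the two ends of the triple bond? C6 is the terminal alkyne carbon, and it carries one hydrogen. C8 carries a quaternary carbon, which holds two methyl groups and a phenyl ring. That ring has a fluorine on the ring carbon next to the one bonded to the quaternary carbon. And the partner? It is boron trichloride: B9 carries three chlorines, and one of them bears the label Cl3. Which atom of the alkyne takes the boron? The drawing gives you the terminal one, so C6-B9 forms. Where does the chlorine go? It goes to the other alkyne carbon, so C8-Cl3 forms, and B9-Cl3 breaks. You can count this off the drawing as two new bonds and one lost, all among four atoms: C6, C8, B9 and Cl3. What is new in the product? C6-C8 is now drawn as a double bond, C6 bears a dichloroboryl group beside its hydrogen, and C8 bears Cl3 beside the quaternary carbon, with B9 and Cl3 drawn on the same side of that double bond. Geometries from B3LYP-D3(BJ)/def2-SVP; on them electronic energies in the gas phase, barriers from the separated molecules. 15.8 kcal/mol at B3LYP/def2-SVP, 6.6 kcal/mol at B3LYP-D3(BJ)/def2-SVP: this step's barrier moves by -9.2 kcal/mol between the two. For that change the class's median is -8.0 kcal/mol over 53 steps computed alike; eight of ten lie between -10.4 kcal/mol and -6.1 kcal/mol; this step lies inside that span. An estimate for a next step of the class computed alike: its barrier at B3LYP/def2-SVP and the class's median on top, 2.4 kcal/mol either way, for the barrier at B3LYP-D3(BJ)/def2-SVP; eight of ten or more of the counted steps bear that out. Left as it stands, this step's 15.8 kcal/mol at B3LYP/def2-SVP lies 9.2 kcal/mol from its barrier at B3LYP-D3(BJ)/def2-SVP; adding the median gives 7.8 kcal/mol and leaves 1.2 kcal/mol: within the allowance. This step belongs to the 53 steps counted.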